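`CC(=O)N(C)[C:1]1=[CH:7][C@H:3]2O[C@@H:4]1[CH:2]=[CH:8]2>>CC(=O)N(C)[C:1]#[CH:7].o1[cH:3][cH:8][cH:2][cH:4]1`

`F[C:1]1=[CH:7][C@H:3]2O[C@@H:4]1[CH:2]=[CH:8]2>>F[C:1]#[CH:7].o1[cH:3][cH:8][cH:2][cH:4]1`

One class holds both reactions shown: taken from left to right as drawn, either one is a retro-Diels-Alder loss of an alkyne from a 7-oxanorbornadiene to a furan.

The single change between the two structures is the group on C1: the acetyl(methyl)amino member carries an acetyl(methyl)amino group there, bound through its nitrogen atom, and the fluoro member carries a fluorine atom. The left-hand side of each reaction holds one bicyclic molecule, in which an oxygen atom bridges C3 and C4 and two carbon bridges link the same atoms, one through C7 and C1, the other through C8 and C2. The right-hand side holds two separate molecules: a furan with the ring atoms C3, C8, C2, C4 and the oxygen atom, and an alkyne made up of C1 and C7. In both reactions two bonds break, C3-C7 and C4-C1. C1-C7, drawn double on the left-hand side, is drawn triple on the right-hand side. C3-C8 and C2-C4 rise to double bonds, and C8-C2 drops to a single bond. The changed group stands directly on C1, an atom whose bonds change, on both sides: bonded to C4 and C7 in the bicycle, to C7 alone in the alkyne. The furan is the same in both reactions.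

Structures are not part of the comparison: reactants and products are the gas-phase ones in both media; either member's reaction energy is a difference between the separate, relaxed molecules of the two sides: right-hand side less left-hand side; the level B3LYP-D3(BJ)/def2-SVP and electronic energy are common to the four reaction energies; reaction energies are ranked with their signs, the more negative being the lower, and not ranked at 1.0 kcal/mol or less apart.

For the reaction energy in the gas phase the calculation returns 14.5 kcal/mol for the acetyl(methyl)amino member and 23.4 kcal/mol for the fluoro member, so that the acetyl(methyl)amino member lies 8.9 kcal/mol lower.

In a conductor-like polarizable continuum model of toluene the acetyl(methyl)amino member shows a reaction energy of 14.7 kcal/mol, the fluoro member one of 23.7 kcal/mol; the two differ by 9.0 kcal/mol, with the acetyl(methyl)amino member the lower.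

Run the fluoro member's reaction forwards and the acetyl(methyl)amino member's backwards, on paper: the energy of that exchange is the fluoro member's reaction energy less the acetyl(methyl)amino member's.

The acetyl(methyl)amino member's reaction energy shifts by +0.2 kcal/mol between the gas phase and the conductor-like model of toluene; the fluoro member's shifts by +0.3 kcal/mol; the difference between the two changes by 0.1 kcal/mol, from +8.9 kcal/mol to +9.0 kcal/mol.

For 202 pairs from 157 reactions of the class, the median shift of a reaction energy is 0.6 kcal/mol in size, the median change of a difference 0.2 kcal/mol; eight in ten differences change by 0.4 kcal/mol or less; of 108 pairs with a lower member in the gas phase, that member is still the lower in the conductor-like model of toluene in 101, the other one in none, and the call is too close in 7; this pair was itself counted.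

For one more pair from the class, take the difference in the conductor-like model of toluene to be its value in the gas phase: within 0.4 kcal/mol of that value eight times out of ten; the ranking is kept in 101 of 108 ranked pairs; one reaction energy alone shifts by 0.6 kcal/mol in the median, at least double the 0.2 kcal/mol of a difference; what is measured is the change of medium, not the error of the continuum model.

Held against that rule, this pair's difference changes by 0.1 kcal/mol, within the rule's 0.4 kcal/mol; and the acetyl(methyl)amino member keeps the lower reaction energy from the gas phase to the conductor-like model of toluene.

How often such an estimate holds was counted on some computed cases of the class; for further cases it may hold less often.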